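We start at the reactant end of the path, with the two molecules on the board exactly as drawn: `C/[N:4]=[N+:2](\C)[N-:7]C(=O)C(F)(F)F.C[C:1](CC#N)=[CH2:9]>>C[N:4]1[N:2](C)[N:7](C(=O)C(F)(F)F)[C@@:1](C)(CC#N)[CH2:9]1`. As drawn, from left to right, this step is a 1,3-dipolar cycloaddition of an azimine to an alkene.

Let us read the left-hand side atom by atom. The azimine is a chain of three nitrogens. N4 carries a methyl group and a double bond to N2. N2, the middle atom, carries the second methyl group and the formal positive charge. N7 carries the formal negative charge and a trifluoroacetyl group, whose carbonyl carbon is bonded straight to N7. The alkene has a methylene end, C9, double-bonded to C1. C1 carries a methyl group and a cyanomethyl group, the short chain that ends in the cyano group.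

Now the right-hand side. The drawn product holds a five-membered ring, with three nitrogens and two carbons in it. Reading the labels across the arrow, N4-C9 forms and N7-C1 forms. N4-N2 drops to a single bond. C9-C1 drops to a single bond. In the drawing, the two methyl groups stay on N4 and N2, the trifluoroacetyl group stays on N7, and C1 keeps its methyl and cyanomethyl groups.

We need two conventions on the board. Energies are given in electronic energy at B3LYP-D3(BJ)/def2-SVP in the gas phase, unless something else is named, and a barrier is counted from the complex of the two partners. For the bonds, charges are IAO charges and bond orders are Wiberg bond orders in the IAO basis.

The atoms to watch are N4 and C9 on one side, N7 and C1 on the other. 4% into the stretch of the path in which the bonds change, the electronic energy at B3LYP-D3(BJ)/def2-SVP in the gas phase stands at 4.1 kcal/mol above the complex of the two partners; N4-C9 is 2.70 Å long (bond order 0.06), N7-C1 is 2.58 Å long (0.05).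

How high is the barrier? The calculation gives an 11.8 kcal/mol barrier in electronic energy above the complex of the two partners at B3LYP-D3(BJ)/def2-SVP in the gas phase. Beside it we write a 17.5 kcal/mol barrier in electronic energy above the complex of the two partners at ωB97M-V/def2-TZVP//B3LYP-D3(BJ)/def2-SVP in the gas phase.

Where on the path does the transition state lie? The transition state lies at 54% of the stretch of the path in which the bonds change. Judged by how far the bond changes have come, the transition state is early. On the board we also note that along the path the bonds change in one stage.

What lengths and bond orders do N4-C9 and N7-C1 reach where the stretch closes? 100% into the stretch of the path in which the bonds change, the electronic energy at B3LYP-D3(BJ)/def2-SVP in the gas phase stands at 20.4 kcal/mol below the complex of the two partners; N4-C9 is 1.51 Å long (bond order 0.97), N7-C1 is 1.63 Å long (0.85). The point at 100% of that stretch is not the path's end: its energy stands 14.1 kcal/mol above the minimum at the product end of the path. The calculation finds a reaction energy in electronic energy between the minima at the two ends of the path at B3LYP-D3(BJ)/def2-SVP in the gas phase that comes to -34.5 kcal/mol.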